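`CO[C:5]1=[CH:3][C@@H:1](c2ccncc2)[C:8]1=O`

The bonds to account for are C8-C1, C8-C5, C3-C1 and C5-C3, and they belong to this reaction: `CO[C:5]1=[CH:3][C@@H:1](c2ccncc2)[C:8]1=O>>CO[C:5](/[CH:3]=[CH:1]\c1ccncc1)=[C:8]=O`. As drawn, from left to right, this step is an electrocyclic ring opening of a cyclobutenone to a vinylketene.

The reactant is a cyclobutenone, with four carbons in its ring. Within that ring, the carbonyl carbon C8 is bonded to C1 on one side and to C5 on the other. C5 carries a methoxy group and is joined to C3 by the ring's double bond, and C3 bears one hydrogen. C1 is the saturated ring carbon: it bears one hydrogen and a pyridine ring, attached through the pyridine carbon opposite the nitrogen, and it is the stereocentre of the molecule as drawn.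

Of the four bonds, C8-C1 breaks, so the ring opens. No pair of atoms that was unbonded in the reactant becomes bonded in the product. The other three bonds change in order and stay in place. C8-C5 rises to a double bond. C3-C1 rises to a double bond. C5-C3 drops to a single bond. The methoxy group, the two hydrogens, the carbonyl oxygen and the pyridine ring stay on the atoms that carried them.

The product is the open chain `CO[C:5](=[C:8]=O)/[CH:3]=[CH:1]\c1ccncc1`. In it, C8 bears two double bonds, one to C5 and one to its oxygen. C1 has become an alkene carbon and has lost its stereocentre. Across the new double bond between C3 and C1, C5 and the pyridine ring stand cis.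

Gas phase, electronic energies, barriers from the minimum at the reactant end of the path; the geometries come from B3LYP-D3(BJ)/def2-SVP. +4.7 kcal/mol: by so much this step's barrier moves from B3LYP-D3(BJ)/def2-SVP, 28.5 kcal/mol, to ωB97M-V/def2-TZVP, 33.2 kcal/mol. For that change the class's median is +4.1 kcal/mol over 91 steps computed alike; eight of ten lie between +2.9 kcal/mol and +5.2 kcal/mol; this step lies inside that span. In eight of ten or more of these steps the class's median, added to the barrier at B3LYP-D3(BJ)/def2-SVP, gave the barrier at ωB97M-V/def2-TZVP to within 1.2 kcal/mol: on a next step of the class computed alike allow for that much. For this step too the sum came within the allowance: 32.6 kcal/mol, 0.6 kcal/mol from its barrier at ωB97M-V/def2-TZVP.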